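Read from the drawn structures, the two reactants are `[O-][N+]#CCl` and `O=C/C=C/c1ccco1`. In the labelled form `Cl[C:9]#[N+:4][O-:8]`, the carbon C9 bears a chlorine atom and is joined to N4, which carries a formal positive charge; O8, with the formal negative charge, stands at the other end of this chain of three atoms. In `O=C/[CH:5]=[CH:2]/c1ccco1`, C5 bears the aldehyde group and C2 bears the furan ring, and the two groups stand trans across the double bond between these carbons. The product `O=C[C@H:5]1[O:8][N:4]=[C:9](Cl)[C@@H:2]1c1ccco1` holds a new five-membered ring. Two bonds form, C9-C2 and O8-C5. C2-C5 drops to a single bond, and C9-N4 drops from a triple to a double bond. The chlorine-bearing carbon thus ends up next to the carbon with the furan ring, and the oxygen next to the carbon with the aldehyde group.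

At the saddle point the reacting atoms form a ring of five atoms, and the aldehyde's carbonyl group stands s-cis to the reacting C2-C5 double bond. The saddle point and the minima on both sides were optimised at B3LYP-D3(BJ)/def2-SVP; every other level enters as a single point on those structures. How high is the barrier at the level of the geometries, and by how much does the number differ when these same structures are evaluated at another level?

A convention comes ahead of the energies: unless something else is named, an energy here is an electronic energy at B3LYP-D3(BJ)/def2-SVP in the gas phase, and a barrier is counted from the separated molecules. The optimisation itself yields a 4.2 kcal/mol barrier in electronic energy above the separated molecules at B3LYP-D3(BJ)/def2-SVP in the gas phase. For the whole step it gives a reaction energy in electronic energy between the separate, relaxed molecules of the two sides at B3LYP-D3(BJ)/def2-SVP in the gas phase that comes to -41.2 kcal/mol.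

What do the remaining levels with the same functional name return? One of them shows a 10.5 kcal/mol barrier in electronic energy above the separated molecules at B3LYP/6-31G(d)//B3LYP-D3(BJ)/def2-SVP in the gas phase. Against the level of the geometries, in electronic energy in the gas phase, the change from B3LYP-D3(BJ)/def2-SVP to B3LYP/6-31G(d)//B3LYP-D3(BJ)/def2-SVP raises the barrier, counted from the separated molecules, by 6.4 kcal/mol. The triple-zeta single point has an 8.0 kcal/mol barrier in electronic energy above the separated molecules at B3LYP-D3(BJ)/def2-TZVP//B3LYP-D3(BJ)/def2-SVP in the gas phase. Here, in electronic energy in the gas phase, the change from B3LYP-D3(BJ)/def2-SVP to B3LYP-D3(BJ)/def2-TZVP//B3LYP-D3(BJ)/def2-SVP raises the barrier, counted from the separated molecules, by 3.8 kcal/mol.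

The next pair of single points carries another functional name. With the basis set of the geometries, the result is a 4.5 kcal/mol barrier in electronic energy above the separated molecules at PBE0-D3(BJ)/def2-SVP//B3LYP-D3(BJ)/def2-SVP in the gas phase. As for the difference, in electronic energy in the gas phase, the change from B3LYP-D3(BJ)/def2-SVP to PBE0-D3(BJ)/def2-SVP//B3LYP-D3(BJ)/def2-SVP moves the barrier, counted from the separated molecules, by 0.3 kcal/mol, which counts as about the same. With the other basis set, in electronic energy in the gas phase, the change from B3LYP-D3(BJ)/def2-SVP to PBE0-D3(BJ)/def2-TZVP//B3LYP-D3(BJ)/def2-SVP raises the barrier, counted from the separated molecules, by 3.7 kcal/mol.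

One level remains, and for it the calculation finds a 9.1 kcal/mol barrier in electronic energy above the separated molecules at ωB97M-V/def2-TZVP//B3LYP-D3(BJ)/def2-SVP in the gas phase. For this level, in electronic energy in the gas phase, the change from B3LYP-D3(BJ)/def2-SVP to ωB97M-V/def2-TZVP//B3LYP-D3(BJ)/def2-SVP raises the barrier, counted from the separated molecules, by 4.9 kcal/mol. Its value for the step as a whole is a reaction energy in electronic energy between the separate, relaxed molecules of the two sides at ωB97M-V/def2-TZVP//B3LYP-D3(BJ)/def2-SVP in the gas phase that comes to -51.7 kcal/mol.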